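The bonds to make and break come straight off the drawing, `F[C:9](=[CH2:8])[CH:7]=[O:2].C1CO[CH:4]=[CH:1]C1>>F[C:9]1=[CH:7][O:2][C@H:1]2CCCO[C@H:4]2[CH2:8]1`: C8-C4 and O2-C1 are the two that have to be made, and nothing is cut outright. As drawn, from left to right, this step is a hetero-Diels-Alder reaction of a heterodiene with an alkene.

Take the partners in turn. The heterodiene is `F[C:9](=[CH2:8])[CH:7]=[O:2]`, a small unsaturated aldehyde. O2 is the carbonyl oxygen, double-bonded to C7; C7 carries one hydrogen and is joined to C9; and C9 is double-bonded to the methylene end C8. The four atoms O2, C7, C9 and C8 make up the working chain. Fluorine sits on C9, one of the two inner atoms of that chain, and the other inner atom, C7, has its hydrogen. The two outer atoms, O2 and C8, are the ones that take up new bonds. C8 carries two hydrogens, and O2 has no other group on it.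

The alkene is `C1CO[CH:4]=[CH:1]C1`, a six-membered ring with one oxygen in it. Its double bond runs between C4 and C1. C4 carries one hydrogen and is bonded straight to the ring oxygen. C1 carries one hydrogen and is bonded to a ring methylene group. The two ends of this double bond therefore differ: one bears oxygen, the other carbon.

Now the bookkeeping. The new bond C8-C4 ties the methylene end to the carbon that bears the ring oxygen. The new bond O2-C1 ties the carbonyl oxygen to the carbon that bears the ring methylene. C8-C9 drops to a single bond, C7-O2 drops to a single bond, and C4-C1 drops to a single bond. C9-C7 rises to a double bond. The fluorine stays on C9, so it ends up on that double bond.

The product is `F[C:9]1=[CH:7][O:2][C@H:1]2CCCO[C@H:4]2[CH2:8]1`: two six-membered rings that share the C4-C1 bond. One ring is the old one with its ring oxygen. The other is new, made of C9, C7, O2, C1, C4 and C8. C1 and C4 each end up with one oxygen and one hydrogen, and both are drawn as stereocentres.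

At the saddle point the reacting atoms form a ring of six atoms, and the shape is exo.

At B3LYP-D3(BJ)/def2-SVP in the gas phase: electronic energies, counted from the complex of the two partners; a bond's progress is the share made of its change in Wiberg bond order between the path's two ends. 30.8 kcal/mol is the barrier, -18.4 kcal/mol the reaction energy. The saddle point has C8-C4 at 1.97 Å (bond order 0.51) and O2-C1 at 2.16 Å (bond order 0.32). On the mean the two forming bonds have come 43% of their way at the saddle point; the 165 steps of its class computed alike show a median of 35%, eight of ten between 28% and 42%: this step lies at the upper edge of that span, within a point of its end. These steps split at their median reaction energy, -29.0 kcal/mol: the more downhill half has its saddle points at a median of 30%, the other half at 39%: in this class the bonds have come less far at the saddle points of the more downhill steps; this step is of the less downhill half. The 87 classes computed alike, cut in three by their median reaction energies: in the most downhill third (-107.9 kcal/mol to -31.5 kcal/mol) the classes' saddle points lie at a median of 27%, in the middle third at 39%, in the third at the uphill end (-9.5 kcal/mol to +39.7 kcal/mol) at 51%; this step's class, at -29.0 kcal/mol, is of the middle third; for related steps textbooks know this direction, the more downhill the earlier the saddle point, as the Hammond postulate. In 63 of every 100 steps of this step's class the bond that stands in C8-C4's place is further along at the saddle point than the one in O2-C1's, in 0 the other way round; in 37 the two are level or no call can be made; in this step C8-C4 is the further along. Within 7 points of the median of this step's class: there lie eight of ten or more of its steps, and so much a next step of the class has to allow for; less far the more downhill that next step is.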